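`N[N:4]1CO[CH2:6][O:7][CH2:5]1`

An amino group sits on N4, the nitrogen of a saturated six-membered ring, and N4 is bonded to two ring methylene carbons, C5 and an unlabelled one; the step as drawn is `N[N:4]1CO[CH2:6][O:7][CH2:5]1>>N[N:4]1CO[CH2:6]1.[O:7]=[CH2:5]`. In this step a carbon-nitrogen bond forms, a carbon-nitrogen bond breaks, a carbon-oxygen bond breaks and a carbon-oxygen single bond becomes a double bond; the steps of its class, steps that start from one molecule, taken from two public data sets and computed anew, all share this pattern of bonds between the same elements. In the steps of one class the same bonds change and the same ones share an atom; the members have at most 10 non-hydrogen atoms.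

The ring of the reactant, `N[N:4]1CO[CH2:6][O:7][CH2:5]1`, holds one nitrogen, two oxygens and three carbons. C5 and C6 are methylene carbons, each with two hydrogens, and O7 is the ring oxygen that links them. C6 also bears the second ring oxygen, which leads through the unlabelled methylene carbon back to N4. In the reactant, N4 and C6 share no bond: C5 and O7 stand between them on one path round the ring. The bonds C5-N4 and C6-O7 break, C6-N4 forms in the same step, and C5-O7 rises to a double bond. One molecule gives two. The first product, `N[N:4]1CO[CH2:6]1`, is a four-membered ring of N4, C6, the second oxygen and the unlabelled carbon, in which N4 now bears C6. The second, `[CH2:5]=[O:7]`, is formaldehyde, whose carbon C5 carries the doubly bonded O7 and two hydrogens.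

Gas phase, electronic energies, barriers from the minimum at the reactant end of the path; the geometries come from B3LYP-D3(BJ)/def2-SVP. Between M06-2X/def2-TZVP and ωB97M-V/def2-TZVP this step's barrier moves by -4.0 kcal/mol: from 87.8 kcal/mol to 83.8 kcal/mol. That move has a median of -2.5 kcal/mol in its class (128 steps computed alike) and runs from -3.8 kcal/mol to -1.5 kcal/mol in eight of ten: this step lies under the lower end of that span. For a next step of this class computed alike, add the class's median to its barrier at M06-2X/def2-TZVP and allow 1.3 kcal/mol either way for the barrier at ωB97M-V/def2-TZVP: the sum lay that near in eight of ten or more of the steps counted. Left as it stands, this step's 87.8 kcal/mol at M06-2X/def2-TZVP lies 4.0 kcal/mol from its barrier at ωB97M-V/def2-TZVP; adding the median gives 85.3 kcal/mol and leaves 1.5 kcal/mol: outside the allowance. This step belongs to the 128 steps counted.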